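The forecaster could see the structures, the bonds that change, the level, the medium and what was asked, and it could see no number of the calculation: no energy, no distance, no bond order. These notes start from the same place, with the drawing.

The step as drawn: `C[C@@]1(C=O)C[C@@H:8]2[CH:4]=[N:6][C@@:5]1(C)[N:1]=[N:2]2>>C[C@@]1(C=O)C[CH:8]=[CH:4][N:6]=[C:5]1C.[N:2]#[N:1]`.

The step drawn here, read from left to right, is a retro-Diels-Alder loss of dinitrogen from the bicyclic adduct of an azine and an alkene.

Reading the reactant: C5 and C8 are the bridgeheads, and three bridges of two atoms each join them. One bridge is the azo unit, N1 and N2. Another is the double-bonded pair C4 and N6. The third runs from C8 through a methylene to a ring carbon bearing a methyl group and an aldehyde group, and that carbon is bonded to C5. C5 has a methyl group of its own, with N1 and N6 as neighbours. C8 has a hydrogen, with N2 and C4 as neighbours.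

Across the arrow, C5-N1 and N2-C8 break. N1-N2 rises to a triple bond, C5-N6 and C8-C4 rise to double bonds, and C4-N6 drops to a single bond. Dinitrogen leaves, and the product ring has six atoms.

From this drawing the forecaster reasoned that the step would have a large driving force. It expected three things to push the step: a very stable dinitrogen molecule leaving, the cage opening up, and conjugation between the two double bonds of the new ring. The forecaster thought that a conjugated ring at the end should bring the barrier below that of a simple saturated bicyclic azo compound.

The forecaster argued that C5 should take on imine character as its bond to N1 stretched, with help from N6 and the methyl group. It reasoned that radical-like character developing at C8 would spread into the C4 and N6 unit. It expected both bonds to lengthen in one transition state, though unequally. The forecaster assumed that the quaternary C5 would let go of N1 slightly earlier. It expected C5-N1 to stand somewhat longer than N2-C8 at the transition state, with both stretched substantially.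

The forecaster reasoned that both carbon-nitrogen bonds would have to stretch substantially for N1-N2 to contract toward a triple bond. The forecaster concluded that the transition state would be central, neither very early nor late, for all that the step should be strongly exothermic.

Now the calculation, beginning with the height of the step. Unless something else is named, an energy here is an electronic energy at ωB97M-V/def2-TZVP on geometries from B3LYP-D3(BJ)/def2-SVP in the gas phase, and a barrier is counted from the minimum at the reactant end of the path. The calculation gives a barrier in electronic energy above the minimum at the reactant end of the path at ωB97M-V/def2-TZVP//B3LYP-D3(BJ)/def2-SVP in the gas phase that comes to 10.3 kcal/mol. The blind forecast of 25.0 kcal/mol for the barrier in electronic energy above the minimum at the reactant end of the path at ωB97M-V/def2-TZVP//B3LYP-D3(BJ)/def2-SVP in the gas phase came out 14.7 kcal/mol too high. For the whole step there is a -35.8 kcal/mol reaction energy in electronic energy between the minima at the two ends of the path at ωB97M-V/def2-TZVP//B3LYP-D3(BJ)/def2-SVP in the gas phase. The optimised transition state has a single imaginary frequency of 498i cm-1, and the path runs in one stage.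

On to the geometry. C5 holds a methyl group, and its bond to N1 runs from a C5-N1 distance of 1.52 Å at the reactant end of the path to a C5-N1 distance of 1.81 Å at the transition state. The forecast of 2.15 Å for C5-N1 came out 0.34 Å too long. At the other bridgehead, the bond from N2 runs from an N2-C8 distance of 1.51 Å at the reactant end of the path to an N2-C8 distance of 1.83 Å at the transition state. The forecast of 2.05 Å for N2-C8 came out 0.22 Å too long. Side by side, C5-N1 at the transition state, 1.81 Å, and N2-C8, 1.83 Å, are about the same.

How far have the bonds come? Charges are IAO charges and bond orders are Wiberg bond orders in the IAO basis, at B3LYP-D3(BJ)/def2-SVP. The bond order of C5-N1 at the transition state, 0.57, and that of N2-C8, 0.58, are about the same. The ring carries a bond order of 1.24 for C5-N6 at the transition state, a bond order of 1.23 for C8-C4 and a bond order of 1.59 for C4-N6. The departing nitrogen pair has a bond order of 2.33 for N1-N2. The charges on that pair read as N1 with a charge of -0.12 e at the reactant end of the path and N2 with a charge of -0.09 e, then N1 with a charge of -0.09 e at the transition state and N2 with a charge of -0.06 e.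

The motion over the saddle comes next. C5-N1 makes up 43% of the stretching of the two breaking bonds in the imaginary mode, and N2-C8 makes up 57% of the stretching of the two breaking bonds in the imaginary mode. N2-C8 and C5-N1 are about equally far along at the transition state, and along the path N2-C8 and C5-N1 change together.

Last comes the look of the transition state. On average the two breaking bonds stand at 38% of their change in bond order at the transition state, with a synchronicity of 1.00 at the transition state. The blind forecast that the transition state would be central does not hold: this is an early transition state.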